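`c1ccc([CH:2]=[N+:8]=[N-:5])cc1.FC(F)(F)[C:9]#[CH:3]>>FC(F)(F)[C:9]1=[CH:3][C@@H:2](c2ccccc2)[N:8]=[N:5]1`

`COC(=O)[CH:2]=[N+:8]=[N-:5].FC(F)(F)[C:9]#[CH:3]>>COC(=O)[C@H:2]1[N:8]=[N:5][C:9](C(F)(F)F)=[CH:3]1`

As drawn, from left to right, either reaction is a 1,3-dipolar cycloaddition of a diazo compound to an alkyne.

The phenyl member and the methoxycarbonyl member differ in one group, the one on C2: a phenyl ring in the phenyl member, and in the methoxycarbonyl member a methoxycarbonyl group joined to C2 through its carbonyl carbon. In each diazo compound, C2 bears one hydrogen and this group and is double-bonded to N8. N8 carries the formal positive charge and is double-bonded to the terminal N5, which carries the formal negative charge. The partner is the same terminal alkyne in both reactions: a triple bond joins C3, which bears a hydrogen, to C9, which bears a trifluoromethyl group. Two bonds form, and the drawing shows none breaking: C2-C3 joins the diazo carbon to the hydrogen-bearing alkyne carbon, and N5-C9 joins the terminal nitrogen to the carbon with the trifluoromethyl group. C2-N8 drops to a single bond, and C3-C9 goes from a triple to a double bond. The varied group therefore sits directly on an atom that gains a bond. Each product is a ring of five atoms, C2, C3, C9, N5 and N8, with no formal charges and with a nitrogen-nitrogen double bond. In this ring, C2 is a saturated carbon that carries a hydrogen and the varied group.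

Each structure is optimised at B3LYP-D3(BJ)/def2-SVP, and the harmonic frequencies are computed on it at the same level; all barriers here come from one level, B3LYP-D3(BJ)/def2-SVP, in the gas phase; at 1.0 kcal/mol or less a gap counts as too close to call; the zero of both barriers is the separated molecules; the zero-point-corrected energy is the electronic energy plus the zero-point energy of the harmonic vibrations.

In electronic energy one finds a barrier of 8.4 kcal/mol for the phenyl member and of 11.7 kcal/mol for the methoxycarbonyl member; the gap is 3.3 kcal/mol, and the lower barrier is the phenyl member's.

In the zero-point-corrected energy the barrier is 9.2 kcal/mol for the phenyl member and 12.5 kcal/mol for the methoxycarbonyl member; the phenyl member's is the lower by 3.3 kcal/mol.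

From electronic energy to the zero-point-corrected energy the phenyl member's barrier moves by +0.8 kcal/mol and the methoxycarbonyl member's by +0.8 kcal/mol: taken as the methoxycarbonyl member's barrier less the phenyl member's, the gap is +3.3 kcal/mol before the change and after, the same to the tenth.

With 327 pairs of 313 reactions of this class counted, the sizes of the moves have these medians: 1.1 kcal/mol for a barrier, 0.2 kcal/mol for a gap; for eight of ten gaps the move is 0.3 kcal/mol or less; counted over the 226 pairs whose gap is called in electronic energy: the same order in the zero-point-corrected energy in 219, the other order in none, too close to call in 7; this pair is among those counted.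

For a further pair of this class, take the gap in electronic energy as the estimate of the gap in the zero-point-corrected energy, usually to within 0.3 kcal/mol; a single barrier is another matter: its median move, 1.1 kcal/mol, is at least twice the gap's, 0.2 kcal/mol; these numbers are on the change of the kind of energy alone, not on how true the harmonic treatment is.

For this pair the gap's move is 0.0 kcal/mol: within the 0.3 kcal/mol that covers eight cases of ten; the order of the two holds, with the phenyl member the lower in electronic energy as in the zero-point-corrected energy.

How often such an estimate holds was counted on some computed cases of the class; for further cases it may hold less often.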